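Exam question: for the step `C1CCC(CC[S@@H+:6][SiH2-:2])C1>>C1CCC(CC[S:6][SiH3:2])C1`, how high is the barrier, and how far does that number differ from one level of theory to another on a single set of optimised geometries?

On the left, S6 carries a formal positive charge and three neighbours: H6, Si2 and a chain of two methylene groups. That chain ends on a five-membered carbon ring. Si2 carries a formal negative charge and two hydrogens. On the right, both formal charges are gone, S6 has two neighbours, and Si2 carries three hydrogens, the former H6 among them. So Si2-H6 forms and S6-H6 breaks in the same step.

The step drawn here, read from left to right, is a shift of a hydrogen from sulfur to silicon in the Lewis adduct of a silylene with a single thiol molecule, the second half of the insertion into the S-H bond, computed in the gas phase.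

The saddle point and the minima on both sides were optimised at B3LYP-D3(BJ)/def2-SVP, and every other level below is a single point on those geometries. How high is the barrier at the geometries' own level, and what does each other level give for this saddle point?

One convention covers the answer: the setting, unless another is named: electronic energy, B3LYP-D3(BJ)/def2-SVP, the gas phase, with a barrier measured from the reactant at its lowest located minimum. The calculation puts the step at a barrier of 15.4 kcal/mol at B3LYP-D3(BJ)/def2-SVP in the gas phase, in electronic energy, above the reactant at its lowest located minimum. Between its two ends lies a reaction energy of -43.4 kcal/mol at B3LYP-D3(BJ)/def2-SVP in the gas phase, in electronic energy, between the reactant and the product, each at its lowest located minimum.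

Begin with the single point that keeps the basis set of the geometries' own level, which yields a barrier of 15.4 kcal/mol at B3LYP/def2-SVP//B3LYP-D3(BJ)/def2-SVP in the gas phase, in electronic energy, above the reactant at its lowest located minimum. Across the step it has a reaction energy of -43.0 kcal/mol at B3LYP/def2-SVP//B3LYP-D3(BJ)/def2-SVP in the gas phase, in electronic energy, between the reactant and the product, each at its lowest located minimum. In electronic energy in the gas phase, the change from B3LYP-D3(BJ)/def2-SVP to B3LYP/def2-SVP//B3LYP-D3(BJ)/def2-SVP moves the barrier, counted from the reactant at its lowest located minimum, by 0.0 kcal/mol: the two values count as about the same.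

Now the functional of the geometries' own level stays and the basis set changes. This single point yields a barrier of 17.6 kcal/mol at B3LYP-D3(BJ)/6-31G(d)//B3LYP-D3(BJ)/def2-SVP in the gas phase, in electronic energy, above the reactant at its lowest located minimum. Across the step stands a reaction energy of -44.5 kcal/mol at B3LYP-D3(BJ)/6-31G(d)//B3LYP-D3(BJ)/def2-SVP in the gas phase, in electronic energy, between the reactant and the product, each at its lowest located minimum. In electronic energy in the gas phase, the change from B3LYP-D3(BJ)/def2-SVP to B3LYP-D3(BJ)/6-31G(d)//B3LYP-D3(BJ)/def2-SVP raises the barrier, counted from the reactant at its lowest located minimum, by 2.2 kcal/mol.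

With that basis set kept, another functional comes in. The step then shows a barrier of 19.2 kcal/mol at M06-2X/6-31G(d)//B3LYP-D3(BJ)/def2-SVP in the gas phase, in electronic energy, above the reactant at its lowest located minimum. Its two ends are separated by a reaction energy of -45.9 kcal/mol at M06-2X/6-31G(d)//B3LYP-D3(BJ)/def2-SVP in the gas phase, in electronic energy, between the reactant and the product, each at its lowest located minimum. In electronic energy in the gas phase, the change from B3LYP-D3(BJ)/def2-SVP to M06-2X/6-31G(d)//B3LYP-D3(BJ)/def2-SVP raises the barrier, counted from the reactant at its lowest located minimum, by 3.8 kcal/mol.

The remaining level differs from the geometries' own level in both functional and basis set. Here the step shows a barrier of 17.9 kcal/mol at ωB97X-D/def2-TZVP//B3LYP-D3(BJ)/def2-SVP in the gas phase, in electronic energy, above the reactant at its lowest located minimum. Its two ends are separated by a reaction energy of -46.1 kcal/mol at ωB97X-D/def2-TZVP//B3LYP-D3(BJ)/def2-SVP in the gas phase, in electronic energy, between the reactant and the product, each at its lowest located minimum. In electronic energy in the gas phase, the change from B3LYP-D3(BJ)/def2-SVP to ωB97X-D/def2-TZVP//B3LYP-D3(BJ)/def2-SVP raises the barrier, counted from the reactant at its lowest located minimum, by 2.5 kcal/mol.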